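How high is the barrier for the step `CO[C:1]1=[C:8](OC)[C@H:9](OC(F)(F)F)[C:2]1=O>>CO[C:1](/[C:8](OC)=[CH:9]/OC(F)(F)F)=[C:2]=O`, and where along the path does its transition state sit?

The forecaster pictured one sigma bond giving way in a concerted reorganization of the pi electrons, with the two ring termini rotating in the same sense.

Before we follow that thought further, read the drawing with me. The four-membered ring holds C1, C8, C9 and C2. C2 carries the ring carbonyl, C9 carries a hydrogen and the trifluoromethoxy group, and C1 and C8 each carry a methoxy group. C2-C9 breaks, C2-C1 rises to a double bond, C8-C9 rises to a double bond, and C1-C8 drops to a single bond. As drawn, from left to right, this step is an electrocyclic ring opening of a cyclobutenone to a vinylketene.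

How would someone with only these structures get from there to a barrier? The forecaster reasoned that the trifluoromethoxy group on C9 would swing outward. Its oxygen lone pairs should mix favourably with the breaking bond orbital and should lower the barrier. The forecaster expected the trifluoromethyl part to blunt that effect by withdrawing density. The methoxy groups on C1 and C8 should add mild help as the chain opened. The forecaster argued that release of the four-membered ring would drive the step. The twist itself should carry an intrinsic cost. The forecaster judged that the barrier would come from the balance of these gains and that cost. The forecaster expected C2-C9 to be partly broken at the transition state. A fair rotation should be needed before the pi system could reorganize. The forecaster concluded that the transition state would stand centrally on the path.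

Now for what the calculation finds. The path has a single stage, and its transition state has a single imaginary frequency of 275i cm-1. What follows is enthalpy at ωB97M-V/def2-TZVP on geometries from B3LYP-D3(BJ)/def2-SVP in the gas phase wherever nothing else is named, with each barrier counted from the minimum at the reactant end of the path.

Take the height of the climb now. The climb comes out as a 29.7 kcal/mol barrier in enthalpy above the minimum at the reactant end of the path at ωB97M-V/def2-TZVP//B3LYP-D3(BJ)/def2-SVP in the gas phase. The blind forecast of 26.0 kcal/mol for the barrier in enthalpy above the minimum at the reactant end of the path at ωB97M-V/def2-TZVP//B3LYP-D3(BJ)/def2-SVP in the gas phase was 3.7 kcal/mol too low. For the step as a whole the calculation has a reaction energy of 22.0 kcal/mol in enthalpy between the minima at the two ends of the path at ωB97M-V/def2-TZVP//B3LYP-D3(BJ)/def2-SVP in the gas phase.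

Next, ask how far the ring bond has stretched. The breaking bond starts from a C2-C9 distance of 1.57 Å at the reactant end of the path and reaches a C2-C9 distance of 2.26 Å at the transition state. The forecast of 2.10 Å for C2-C9 was 0.16 Å too short.

You also asked where the transition state sits. For that we need the electrons of the reacting bonds. Bond orders are Wiberg bond orders in the IAO basis and charges are IAO charges, at B3LYP-D3(BJ)/def2-SVP. The carbonyl end of the breaking bond carries 0.32 e on C2 at the reactant end of the path and then 0.33 e on C2 at the transition state. Its other end carries 0.02 e on C9 at the reactant end of the path and then -0.06 e on C9 at the transition state. The breaking bond shows a bond order of 0.31 for C2-C9, and C2-C9 has made 70% of its change in bond order. The three remaining bonds show a bond order of 1.36 for C2-C1, a bond order of 1.33 for C8-C9 and a bond order of 1.21 for C1-C8. The blind forecast that the transition state would be central does not hold: the transition state is late.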